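`C=[CH:2][O:5][CH2:1][O:3]C(C)(C)O`

The bonds that have to be made and broken, C2-O3 on the one side, C2-O5 and C1-O3 on the other, stand in the labelled reaction `C=[CH:2][O:5][CH2:1][O:3]C(C)(C)O>>C=[CH:2][O:3]C(C)(C)O.[O:5]=[CH2:1]`. Steps of two public data sets, computed anew, with the same pattern of forming, breaking and order-changing bonds between the same elements make up its class. The reactant `C=[CH:2][O:5][CH2:1][O:3]C(C)(C)O` is one open chain that holds three oxygen atoms. One end of the chain is a vinyl group: a terminal methylene carbon doubly bonded to C2, which bears one hydrogen and O5. O5 is an ether oxygen that links C2 to C1 and carries nothing else. C1 is a methylene carbon with two hydrogens, and it stands between the two oxygens O5 and O3, one oxygen on each side. O3 is a second ether oxygen, and it links C1 to a carbon that carries two methyl groups and a hydroxyl group. In this step C2-O3 forms, C2-O5 breaks, C1-O3 breaks, and C1-O5 rises to a double bond. At the saddle point the reacting atoms C2, O5, C1 and O3 form a ring of four atoms. No hydrogen atom is among the reacting atoms, and the vinyl double bond, the two methyl groups and the hydroxyl group hold no bond that changes. One molecule enters the step and two leave it. The product `C=[CH:2][O:3]C(C)(C)O` has the new bond C2-O3: C2 now bears O3 in place of O5. The product `[CH2:1]=[O:5]` is formaldehyde, with C1 and O5 as its carbon and its oxygen, joined by a double bond, and C1 bears its two hydrogens there. Electronic energies in the gas phase, barriers from the minimum at the reactant end of the path; both levels on geometries from B3LYP-D3(BJ)/def2-SVP. From M06-2X/def2-TZVP to ωB97M-V/def2-TZVP this step's barrier goes from 73.5 kcal/mol to 70.8 kcal/mol: by -2.7 kcal/mol. Of its class 112 steps are computed alike: for them that move has a median of -3.6 kcal/mol, and eight of ten lie between -5.0 kcal/mol and -2.8 kcal/mol: this step lies over the upper end of that span. For a next step of this class computed alike: add the class's median to the barrier at M06-2X/def2-TZVP and allow for 1.4 kcal/mol: in eight of ten or more of these steps the sum lay that near the barrier at ωB97M-V/def2-TZVP. For this step too the sum came within the allowance: 69.9 kcal/mol, 0.9 kcal/mol from its barrier at ωB97M-V/def2-TZVP; the allowance is the longer of the span's two sides, so a step beyond the span's nearer end can still lie within the allowance; taken as it is, the barrier at M06-2X/def2-TZVP misses that at ωB97M-V/def2-TZVP by 2.7 kcal/mol; this step is itself among the 112 steps counted.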